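`C1CC1[C:1](C1CC1)=[S+:4][O-:6].FC(F)(F)[C:9]#[CH:8]>>FC(F)(F)[C:9]1=[CH:8][C:1](C2CC2)(C2CC2)[S:4][O:6]1`

`[CH2:1]=[S+:4][O-:6].FC(F)(F)[C:9]#[CH:8]>>FC(F)(F)[C:9]1=[CH:8][CH2:1][S:4][O:6]1`

As drawn, from left to right, either reaction is a 1,3-dipolar cycloaddition of a sulfine (a thiocarbonyl oxide) to an alkyne.

Same in both: the alkyne is terminal, with a hydrogen on C8 and a trifluoromethyl group on C9, and the sulfine is a three-atom unit in which C1 is double-bonded to the positively charged S4, which carries the negatively charged O6. C1 and O6 are the two ends of that unit, and C8 and C9 are the two alkyne carbons. In the cyclopropyl member and the hydrogen member alike, two bonds form: C1-C8 and O6-C9. C1 ends up on the alkyne carbon that bears the hydrogen, and O6 on the one that bears the trifluoromethyl group. Nothing breaks as drawn. C1-S4 drops to a single bond and C8-C9 drops to a double bond. S4 stays bonded to O6, and both formal charges are gone.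

The one change is on C1. In the cyclopropyl member C1 carries two cyclopropyl groups, each a three-membered carbon ring joined through one of its carbons. In the hydrogen member C1 carries two hydrogens, a plain methylene end. The varied group therefore sits directly on a reacting atom, the one that takes the new bond C1-C8.

Each product is a neutral five-membered ring running C1, S4, O6, C9, C8 and back to C1, with the C8-C9 double bond in the ring and the trifluoromethyl group on C9. C1 is now a saturated ring carbon bonded to S4 and C8, and it keeps its two cyclopropyl groups in the cyclopropyl member and its two hydrogens in the hydrogen member.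

A gap is called only where it is larger than 1.0 kcal/mol; the two barriers have the same kind of zero: the separated molecules; one set of geometries, from B3LYP-D3(BJ)/def2-SVP, serves both levels; the kind of energy and the medium stay the same throughout: electronic energy, in the gas phase.

At B3LYP-D3(BJ)/def2-SVP one finds a barrier of 12.2 kcal/mol for the cyclopropyl member and of 10.3 kcal/mol for the hydrogen member: the hydrogen member has the lower barrier, by 1.9 kcal/mol.

At B3LYP-D3(BJ)/def2-TZVP, the cyclopropyl member has a barrier of 20.3 kcal/mol and the hydrogen member one of 17.5 kcal/mol; the gap is 2.8 kcal/mol, and the lower barrier is the hydrogen member's.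

Between B3LYP-D3(BJ)/def2-SVP and B3LYP-D3(BJ)/def2-TZVP the two barriers move by +8.1 kcal/mol (the cyclopropyl member) and +7.2 kcal/mol (the hydrogen member): the gap (the hydrogen member's barrier less the cyclopropyl member's) goes from -1.9 kcal/mol to -2.8 kcal/mol and so moves by 0.9 kcal/mol.

For the 562 pairs counted in this class, which 457 reactions make up, 8.1 kcal/mol is the median size of a barrier's move and 0.6 kcal/mol that of a gap's; eight of ten gaps move by 1.0 kcal/mol or less; of the 276 pairs whose gap is called at B3LYP-D3(BJ)/def2-SVP, the order at B3LYP-D3(BJ)/def2-TZVP is the same in 217, the reverse in none and too close to call in 59; this pair is among those counted.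

When a further pair of the class is taken up, the gap at B3LYP-D3(BJ)/def2-SVP carries over to B3LYP-D3(BJ)/def2-TZVP as it is, within 1.0 kcal/mol in eight cases of ten; the barriers themselves move at least twice as far: 8.1 kcal/mol in the median against 0.6 kcal/mol; what is counted is what the change of level does to a pair's gap, not the error of either level.

This pair's gap moves by 0.9 kcal/mol, within the allowance of 1.0 kcal/mol; the hydrogen member has the lower barrier at B3LYP-D3(BJ)/def2-SVP and at B3LYP-D3(BJ)/def2-TZVP alike: the order holds.

How often such an estimate holds was counted on some computed cases of the class; for further cases it may hold less often.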